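`N[O:9][CH:3]=[C:7]=[C:6]=O`

Question: for the shift of the aminooxy oxygen O9 from C3 to C6 in `N[O:9][CH:3]=[C:7]=[C:6]=O`, giving `N[O:9][C:6](=O)[C:7]#[CH:3]`, how high is the barrier, how long are the two changing bonds at the saddle point, and where does the saddle point stand between the two sides?

The forecaster could see the two drawn structures, the list of bonds that change, the level and the medium. It could see no number of the calculation. The drawings alone say this. In the reactant O9 is bonded to C3, the carbon that bears a hydrogen, and C3, C7 and C6 form a chain of cumulated double bonds that closes with a carbonyl oxygen on C6. In the product O9 is bonded to C6, which keeps its carbonyl oxygen, C6-C7 has dropped to a single bond, and C7 and C3 are joined by a triple bond. O9-C3 breaks and C6-O9 forms. The reacting atoms O9, C3, C7 and C6 make a ring of four atoms at the transition state. The amino group stays on O9 on both sides.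

The forecaster reasoned that C6 should take up a lone pair of O9 readily once the carbon chain bends. It thought that O9 could leave C3 without much resistance, since C3 would gain triple-bond character. The forecaster judged the product to be much the more stable side, so it expected a saddle point reached when neither bond had changed much. From that the forecaster inferred that the breaking bond would be stretched only moderately, while the new bond would still be long. On the barrier, the forecaster argued that bending the chain into a four-membered arrangement would be costly and that the breaking bond would be a strong one. It thought that the willing acceptor carbon should keep the cost below that of a shift lacking such an acceptor.

Now the calculation, geometry first. The saddle point shows 2.00 Å for O9-C3 and 2.00 Å for C6-O9 at the transition state. For the electronic side a convention is needed: the bond orders are of Wiberg's kind, in the IAO basis and the charges are IAO charges, at B3LYP-D3(BJ)/def2-SVP on the data set's geometries. For the breaking bond the calculation gives a bond order of 0.41 for O9-C3 at the transition state, and for the forming bond a bond order of 0.33 for C6-O9. The carbon chain shows a bond order of 2.27 for C7-C3 and a bond order of 1.28 for C6-C7. On how far each has come: O9-C3 has made 67% of its change in bond order, and C6-O9 has made 27% of its change in bond order. On average the two forming and breaking bonds stand at 47% of their change in bond order. The charges at the acceptor carbon and at the migrating oxygen come out as a charge of 0.51 e on C6 and a charge of -0.40 e on O9.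

The energies also need a convention: unless something else is named, an energy here is an electronic energy at B3LYP-D3/TZVP in the gas phase, and a barrier is counted from the reactant as the data set optimised it on its own. The saddle point and the energies, at B3LYP-D3/TZVP, come from the RGD1 data set, which assigned the saddle point to this reaction with a trained classifier and reports no path followed from it at a DFT level; ours, on the data set's geometries, are the bond orders and charges, at B3LYP-D3(BJ)/def2-SVP. The data set lists this step in the opposite direction: the side told here as the reactant is the one that it lists as the product, and the barrier told here is counted from the data set's own energies of the saddle point and of that side. For the step as told here the calculation gives a barrier in electronic energy at B3LYP-D3/TZVP in the gas phase (above the reactant as the data set optimised it on its own) that comes to 58.8 kcal/mol. Between the two sides it gives a -1.2 kcal/mol reaction energy in electronic energy at B3LYP-D3/TZVP in the gas phase (between the molecules of the two sides, each as the data set optimised it on its own). For the way back it gives a 60.0 kcal/mol reverse barrier in electronic energy at B3LYP-D3/TZVP in the gas phase (above the product as the data set optimised it on its own).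

The verdicts, item by item. On the breaking bond: the blind forecast of 1.68 Å for O9-C3 at the transition state is 0.32 Å shorter than the calculated value. On the forming bond: the forecast of 1.95 Å for C6-O9 is 0.05 Å shorter than the calculated value and counts as a hit. On the place of the saddle point: the blind forecast that the transition state would be early does not hold: the transition state is central. On the barrier: the blind forecast of 38.0 kcal/mol for the barrier in electronic energy at B3LYP-D3/TZVP in the gas phase (above the reactant as the data set optimised it on its own) lies 20.8 kcal/mol under the calculated value.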